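Which groups sit at the reacting atoms of `C[C@@H:9](N)[CH:7]=[C:3]=O>>C[C@@:9]1(N)[C:3](=O)[CH2:7]1`? C9 carries a methyl group, an amino group and the hydrogen H9, and it is bonded to C7. C7 carries one hydrogen of its own and a double bond to C3, and C3 carries a double bond to oxygen. The chain therefore ends in a ketene, and the reactant is a ketene with an amino-bearing carbon next to it.

The steps classed with this one are steps that start from one molecule, taken from a public data set and computed anew; they share one pattern of bonds with it: a carbon-carbon bond forms, a carbon-hydrogen bond forms, a carbon-hydrogen bond breaks and a carbon-carbon double bond becomes a single bond. In the steps of one class the same bonds change and the same ones share an atom; the members have at most 9 non-hydrogen atoms.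

Where does the hydrogen go? C9-H9 breaks and C7-H9 forms, a shift of H9 between two neighbouring carbons.

Which atom takes the open position on C9? It is C3, the carbon that bears the oxygen: C9-C3 forms, and C7-C3 drops to a single bond.

What shape do the reacting atoms take on the path? At the saddle point they form a ring of four atoms.

What is new in the product `C[C@:9]1(N)[CH2:7][C:3]1=O`? It has a ring of three carbons, C9, C3 and C7, drawn as a cyclopropanone. C9 now bears the methyl and amino groups and no hydrogen, C3 is the carbonyl carbon of the ring, and C7 is a methylene.

Gas phase, electronic energies, barriers from the minimum at the reactant end of the path; the geometries come from B3LYP-D3(BJ)/def2-SVP.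

Between M06-2X/def2-TZVP and ωB97M-V/def2-TZVP this step's barrier moves by -1.6 kcal/mol: from 71.3 kcal/mol to 69.7 kcal/mol. Among the 53 steps of its class computed alike the median move is -0.5 kcal/mol; between -2.0 kcal/mol and +0.8 kcal/mol lie eight of ten: this step lies inside that span. A small median move, -0.5 kcal/mol: the allowance is what to mind; the barrier at ωB97M-V/def2-TZVP of a next step computed alike is estimated by its barrier at M06-2X/def2-TZVP with the class's median added, give or take 1.5 kcal/mol: it held in eight of ten or more of these steps. With nothing added this step's barrier at M06-2X/def2-TZVP lies 1.6 kcal/mol from the one at ωB97M-V/def2-TZVP; the class's median brings it to 70.8 kcal/mol, which is 1.1 kcal/mol off: within the allowance. The 53 steps counted include this step.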